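What can be read off the structures before any energy is known? In `C[CH:6]=[C:3]=O` a methyl group sits on C6, and C3 carries the ketene oxygen. In `FC(F)(F)c1ccc([CH:1]=[O:7])cc1` C1 bears a hydrogen, O7 and an aryl ring with a trifluoromethyl group at the opposite ring position. In the product `C[C@H:6]1[C:3](=O)[O:7][C@H:1]1c1ccc(C(F)(F)F)cc1` C6-C1 forms and C3-O7 forms, so a ring of four atoms closes.

How high should the climb be? The forecaster reasoned that O7 would reach for C3 while C6 would bond to C1. It thought that the methyl group should make the bond to C1 easier. The forecaster held that the trifluoromethyl group would help C1 accept C6, and that it would weaken the donation from O7. With no catalyst and no solvent, the forecaster expected a polarized transition structure that would be costly to reach. For the reaction energy, the forecaster argued that two pi bonds would be traded for two sigma bonds, and that the loss of the cumulated unit should help. It expected the small ring to take part of that back.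

Which convention applies has to be known next: unless something else is named, an energy here is an electronic energy at ωB97M-V/def2-TZVP on geometries from B3LYP-D3(BJ)/def2-SVP in the gas phase, and a barrier is counted from the separated molecules. The calculation gives a barrier of 24.3 kcal/mol in electronic energy above the separated molecules at ωB97M-V/def2-TZVP//B3LYP-D3(BJ)/def2-SVP in the gas phase. On the height: the blind forecast of 28.0 kcal/mol for the barrier in electronic energy above the separated molecules at ωB97M-V/def2-TZVP//B3LYP-D3(BJ)/def2-SVP in the gas phase came out 3.7 kcal/mol too high. On the energy of the whole step: the blind forecast of -22.0 kcal/mol for the reaction energy in electronic energy between the separate, relaxed molecules of the two sides at ωB97M-V/def2-TZVP//B3LYP-D3(BJ)/def2-SVP in the gas phase came out 10.4 kcal/mol too high.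

From where else can one count? The two partners form a complex, and from it the calculation gives a barrier of 28.3 kcal/mol in electronic energy above the complex of the two partners at ωB97M-V/def2-TZVP//B3LYP-D3(BJ)/def2-SVP in the gas phase. At the level of the geometry itself, counted from the complex of the two partners the barrier in electronic energy at B3LYP-D3(BJ)/def2-SVP in the gas phase is 6.2 kcal/mol higher than counted from the separated molecules. The depth of the complex is no sharp number here: in a double-zeta basis close partners borrow each other's basis functions, and that lowers both the complex and the transition state by a few kcal/mol against the separated molecules.

What does the choice of method do to one fixed geometry? According to the calculation, on this one geometry the barrier in electronic energy above the separated molecules in the gas phase comes to 18.3 kcal/mol at B3LYP-D3(BJ)/def2-SVP, 22.8 kcal/mol at M06-2X/def2-SVP, 22.0 kcal/mol at ωB97M-V/def2-SVP and 24.3 kcal/mol at ωB97M-V/def2-TZVP. And a surrounding medium? The calculation finds that going from the gas phase to a conductor-like polarizable continuum model of toluene at B3LYP-D3(BJ)/def2-SVP, in electronic energy, moves the barrier by 0.2 kcal/mol, which counts as about the same. For the other continuum, going from the gas phase to a conductor-like polarizable continuum model of acetonitrile at B3LYP-D3(BJ)/def2-SVP, in electronic energy, moves the barrier by 0.3 kcal/mol, which counts as about the same.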